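`CCOC(=O)c1cccc([C:3]2=[CH:7][C:2](=[O:1])[C:10](=[O:4])[O:9]2)c1`

On C3 stands a phenyl ring that carries an ethyl ester group at the meta position; C7, the neighbouring ring carbon, bears one hydrogen, and C2 and C10 are adjacent carbonyl carbons that bear O1 and O4. The reaction as drawn is `CCOC(=O)c1cccc([C:3]2=[CH:7][C:2](=[O:1])[C:10](=[O:4])[O:9]2)c1>>CCOC(=O)c1cccc([C:3]([CH:7]=[C:2]=[O:1])=[O:9])c1.[C-:10]#[O+:4]`. The step drawn here, read from left to right, is a loss of carbon monoxide from a furan-2,3-dione to an alpha-oxoketene. The reactant `CCOC(=O)c1cccc([C:3]2=[CH:7][C:2](=[O:1])[C:10](=[O:4])[O:9]2)c1` holds a five-membered ring made of C3, C7, C2, C10 and O9. O9 is the one ring oxygen and is bonded to both C3 and C10, so C10 is the carbonyl carbon of a cyclic ester, while C3 is an alkene carbon that bears the phenyl ring and O9. C7-C3 is the one carbon-carbon double bond of the ring, and C2 is a ketone carbon that links C7 to C10. Two bonds break, O9-C10 and C10-C2. Both are ring bonds and both end at C10, so the ring opens and C10 departs with O4 as carbon monoxide, `[C-:10]#[O+:4]`, in which C10-O4 rises to a triple bond. The open-chain product is `CCOC(=O)c1cccc([C:3](=[O:9])[CH:7]=[C:2]=[O:1])c1`. In it, O9-C3 rises to a double bond, which makes C3 a ketone carbon between the phenyl ring and C7. C7-C3 drops to a single bond and C2-C7 rises to a double bond, so C2 bears two double bonds, one to C7 and one to O1, as the ketene carbon, and C7 keeps its hydrogen. The phenyl ring and its ester group take no part in the bond changes.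

Both barriers are electronic energies in the gas phase, counted from the reactant at its lowest located minimum, on geometries from B3LYP-D3(BJ)/def2-SVP. -1.2 kcal/mol: by so much this step's barrier moves from M06-2X/def2-TZVP, 29.0 kcal/mol, to ωB97M-V/def2-TZVP, 27.8 kcal/mol. The class's own record, 219 steps computed alike: a median move of -1.0 kcal/mol, eight of ten from -1.5 kcal/mol to -0.4 kcal/mol: this step lies inside that span. A next step of this class computed alike: its barrier at M06-2X/def2-TZVP plus the class's median, give or take 0.6 kcal/mol, is what to expect at ωB97M-V/def2-TZVP: it held in eight of ten or more of these steps. Held against this step: the sum, 28.0 kcal/mol, lies 0.2 kcal/mol from the barrier at ωB97M-V/def2-TZVP, 27.8 kcal/mol: inside the allowance.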